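In the drawing `C[Si](C)(C)O[C:4]1=[CH:6][C:3](=O)[C@H:9]1C#N>>C[Si](C)(C)O/[C:4]([CH:6]=[C:3]=O)=[CH:9]\C#N`, C9 carries a cyano group and one hydrogen, and its ring neighbour C4 carries a trimethylsilyloxy group. The step drawn here, read from left to right, is an electrocyclic ring opening of a cyclobutenone to a vinylketene. The molecule on the left is a four-membered ring with carbon atoms alone in the ring. Going round it, C3 is the carbonyl carbon, C6 carries one hydrogen and is joined to C4 by the ring's double bond, and C9 closes the ring by its bonds to C4 and C3. The molecule on the right is an open chain that runs from the ketene oxygen through C3, C6 and C4 to C9, with the cyano group on C9 at the far end. C3-C9 breaks, and this is the one bond drawn as lost. C3-C6 rises to a double bond, and C3 becomes the central carbon of the ketene unit. C6-C4 drops to a single bond. C4-C9 rises to a double bond. The drawing places the silyloxy group and the cyano group on the same side of C4-C9. C9, a stereocentre on the left, is an alkene carbon on the right. One set of geometries, optimised at B3LYP-D3(BJ)/def2-SVP, serves both levels; all energies are electronic energies in the gas phase; a reaction energy is the difference between the minima at the two ends of the path. This step's reaction energy is -3.9 kcal/mol at B3LYP-D3(BJ)/def2-SVP and -5.6 kcal/mol at B3LYP-D3(BJ)/def2-TZVP, a shift of -1.7 kcal/mol. For this class (127 counted steps), the median shift is -1.7 kcal/mol, with eight of ten between -2.2 kcal/mol and -1.0 kcal/mol; this step is among those counted and lies inside that span. On a further step of the class, its reaction energy at B3LYP-D3(BJ)/def2-SVP less 1.7 kcal/mol stands for the one at B3LYP-D3(BJ)/def2-TZVP, give or take 0.7 kcal/mol, that span's farthest reach from its median; it is the shift's spread that the margin measures: how near either level comes to the true value is another matter. Worked on this step, -3.9 kcal/mol less 1.7 kcal/mol makes -5.6 kcal/mol: the value at B3LYP-D3(BJ)/def2-TZVP, to the tenth.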